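`C[C:2](C[C:7](O)=[O:6])=[C:4]=O`

Reading the drawing for later use: C4 is the central carbon of a ketene unit and carries its oxygen, and C2 is the substituted end of that unit, with a methyl group and a methylene group on it; the methylene group leads to C7, the carbon of a carboxylic acid group, which bears a hydroxyl group and the carbonyl oxygen O6: `C[C:2](C[C:7](O)=[O:6])=[C:4]=O>>C[C@@:2]12C[C@:7]1(O)[O:6][C:4]2=O`. A carbon-carbon bond forms, a carbon-oxygen bond forms, a carbon-carbon double bond becomes a single bond and a carbon-oxygen double bond becomes a single bond: this step and the other members of its class, steps that start from one molecule, taken from a public data set and computed anew, share this pattern of bonds. In the steps of one class the same bonds change and the same ones share an atom; the members have at most 9 non-hydrogen atoms. Here two bonds form, both inside the one molecule. C7-C2 is the new bond between the acid carbon and the substituted end of the ketene unit. C4-O6 is the new bond between the central ketene carbon and the carbonyl oxygen of the acid. C2-C4 drops to a single bond, and C7-O6 drops to a single bond. At the saddle point the reacting atoms form a ring of four atoms. The product is bicyclic, with two new rings that share the C7-C2 bond: a three-membered carbocycle and a four-membered lactone. C2 now bears the methyl group at a ring fusion, C7 bears the hydroxyl group at the other, and C4 is the lactone carbonyl carbon. Counted from the minimum at the reactant end of the path: electronic energies, gas phase, geometries from B3LYP-D3(BJ)/def2-SVP throughout. +0.4 kcal/mol: by so much this step's barrier moves from B3LYP/def2-SVP, 39.7 kcal/mol, to B3LYP-D3(BJ)/def2-SVP, 40.1 kcal/mol. For that change the class's median is -0.4 kcal/mol over 118 steps computed alike; eight of ten lie between -0.9 kcal/mol and +0.4 kcal/mol; this step lies at the upper edge of that span. The class's median move is small, -0.4 kcal/mol, so it is the allowance that counts; the barrier at B3LYP-D3(BJ)/def2-SVP of a next step computed alike is estimated by its barrier at B3LYP/def2-SVP with the class's median added, give or take 0.8 kcal/mol: in the class itself that held for eight of ten or more of the steps. This step's own barriers, 39.7 kcal/mol at B3LYP/def2-SVP and 40.1 kcal/mol at B3LYP-D3(BJ)/def2-SVP, differ by 0.4 kcal/mol; adding the median gives 39.3 kcal/mol and leaves 0.8 kcal/mol: within the allowance; on this step the median added makes the miss larger, not smaller. This step is one of the 118 steps counted.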